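`C[C-:5]=[N+:3]=[CH:1]/[C:7](O)=[CH:8]\O`

Let us start with the bonds. C8-C5 forms, and that is the only new bond we have to draw. Around it the drawn bonds shift: C8-C7 drops to a single bond, C7-C1 rises to a double bond, and C1-N3 drops to a single bond. Nothing is cut outright.

Here is the open chain, `C[C-:5]=[N+:3]=[CH:1]/[C:7](O)=[CH:8]\O`. C5 carries a methyl group and the formal negative charge, N3 next to it carries the formal positive charge, and then come C1, C7 with its hydroxyl group, and C8 with the other hydroxyl group. C5 and C8 are the two ends of a chain of five atoms, so joining them closes a ring, and we arrive at `C[C:5]1=[N:3][CH:1]=[C:7](O)[CH:8]1O`, where the formal charges are gone. At the saddle point the reacting atoms form a ring of five atoms.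

Now we need a convention for energies: unless something else is named, an energy here is an electronic energy at B3LYP-D3(BJ)/def2-SVP in the gas phase, and a barrier is counted from the minimum at the reactant end of the path. The saddle point and the minima on both sides of it are optimised at B3LYP-D3(BJ)/def2-SVP, and every other level we write on the board is a single point on those structures.

How high is the climb from the open chain to the saddle point? The calculation gives a barrier of 16.6 kcal/mol in electronic energy above the minimum at the reactant end of the path at B3LYP-D3(BJ)/def2-SVP in the gas phase. And where does the path end? For the closed ring we get a reaction energy of -37.2 kcal/mol in electronic energy between the minima at the two ends of the path at B3LYP-D3(BJ)/def2-SVP in the gas phase.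

The question for today is how these values move when we keep the structures and change the level. We go through the other entries on the board one by one. For the climb the calculation gives a barrier of 18.2 kcal/mol in electronic energy above the minimum at the reactant end of the path at B3LYP/def2-SVP//B3LYP-D3(BJ)/def2-SVP in the gas phase. Put as a difference, at B3LYP-D3(BJ)/def2-SVP, in electronic energy, the D3(BJ) dispersion term lowers the barrier, counted from the minimum at the reactant end of the path, by 1.6 kcal/mol. The closed ring comes out with a reaction energy of -36.2 kcal/mol in electronic energy between the minima at the two ends of the path at B3LYP/def2-SVP//B3LYP-D3(BJ)/def2-SVP in the gas phase.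

We move on to the next entry. The calculation gives a barrier of 17.8 kcal/mol in electronic energy above the minimum at the reactant end of the path at M06-2X/def2-TZVP//B3LYP-D3(BJ)/def2-SVP in the gas phase. Against our starting value, in electronic energy in the gas phase, the change from B3LYP-D3(BJ)/def2-SVP to M06-2X/def2-TZVP//B3LYP-D3(BJ)/def2-SVP raises the barrier, counted from the minimum at the reactant end of the path, by 1.2 kcal/mol. For the ring closure as a whole we find a reaction energy of -42.6 kcal/mol in electronic energy between the minima at the two ends of the path at M06-2X/def2-TZVP//B3LYP-D3(BJ)/def2-SVP in the gas phase.

One entry is left on the board. For the same saddle point the calculation gives a barrier of 15.2 kcal/mol in electronic energy above the minimum at the reactant end of the path at ωB97M-V/def2-TZVP//B3LYP-D3(BJ)/def2-SVP in the gas phase. Against our starting value, in electronic energy in the gas phase, the change from B3LYP-D3(BJ)/def2-SVP to ωB97M-V/def2-TZVP//B3LYP-D3(BJ)/def2-SVP lowers the barrier, counted from the minimum at the reactant end of the path, by 1.4 kcal/mol. For the two ends of the path the calculation gives a reaction energy of -46.5 kcal/mol in electronic energy between the minima at the two ends of the path at ωB97M-V/def2-TZVP//B3LYP-D3(BJ)/def2-SVP in the gas phase.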